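The reactant `Cc1[cH:7][cH:8][cH:9][nH:3]1` is a five-membered ring with one nitrogen, N3, which carries a hydrogen. One of the ring carbons next to N3 bears a methyl group; the other is C9, which carries a hydrogen. C7 is the ring carbon beside the methyl-bearing carbon, and C8 lies between C7 and C9. Both C7 and C8 carry one hydrogen each; the one on C7 is H7.

What has to happen to reach the product `CC1=[C-:7][CH2:8][CH+:9][NH:3]1`? H7 moves to the neighbouring carbon. The bond C7-H7 breaks and the bond C8-H7 forms. C8 then holds two hydrogens, C7 holds none and is drawn with a negative formal charge, and C9 is drawn with a positive formal charge next to N3. The methyl group and the hydrogen on N3 stay where they are.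

Where were the structures found? The saddle point and the minima on both sides of it were optimised at B3LYP-D3(BJ)/def2-SVP in the gas phase. The other levels are single points on those structures. For the energies a convention is needed: what follows is electronic energy at B3LYP-D3(BJ)/def2-SVP in the gas phase wherever nothing else is named, with each barrier counted from the minimum at the reactant end of the path.

How high is the climb at the level of the geometries themselves? For the shift of H7 from C7 to C8 the calculation finds a barrier of 85.4 kcal/mol in electronic energy above the minimum at the reactant end of the path at B3LYP-D3(BJ)/def2-SVP in the gas phase.

What does the level that leaves out the dispersion term give on the same structures? The single points yield a barrier of 85.3 kcal/mol in electronic energy above the minimum at the reactant end of the path at B3LYP/def2-SVP//B3LYP-D3(BJ)/def2-SVP in the gas phase.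

What comes from the third level, with another functional and another basis set? Here the result is a barrier of 83.2 kcal/mol in electronic energy above the minimum at the reactant end of the path at ωB97M-V/def2-TZVP//B3LYP-D3(BJ)/def2-SVP in the gas phase.

How much energy separates the two minima? At the level of the geometries there is a reaction energy in electronic energy between the minima at the two ends of the path at B3LYP-D3(BJ)/def2-SVP in the gas phase that comes to 79.6 kcal/mol. The second level has a reaction energy in electronic energy between the minima at the two ends of the path at B3LYP/def2-SVP//B3LYP-D3(BJ)/def2-SVP in the gas phase that comes to 79.6 kcal/mol. The third level has a reaction energy in electronic energy between the minima at the two ends of the path at ωB97M-V/def2-TZVP//B3LYP-D3(BJ)/def2-SVP in the gas phase that comes to 77.1 kcal/mol.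

What remains is the size of each shift in the barrier against the level of the geometries, taken in the same order. For the second level, going from B3LYP-D3(BJ)/def2-SVP to B3LYP/def2-SVP//B3LYP-D3(BJ)/def2-SVP, in electronic energy in the gas phase, moves the barrier, counted from the minimum at the reactant end of the path, by 0.1 kcal/mol, which counts as about the same. For the third level, going from B3LYP-D3(BJ)/def2-SVP to ωB97M-V/def2-TZVP//B3LYP-D3(BJ)/def2-SVP, in electronic energy in the gas phase, lowers the barrier, counted from the minimum at the reactant end of the path, by 2.2 kcal/mol.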